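`O=[C:4]=[C:7](O)[CH2:2][CH:6]=O`

Two bonds carry the skeletal change: C4-C6 forms and C6-C2 breaks. In the reactant `O=[C:4]=[C:7](O)[CH2:2][CH:6]=O`, C4 is the carbonyl carbon of a cumulated unit and is doubly bonded to C7. C7 bears a hydroxyl group and the methylene carbon C2, and C2 holds the formyl carbon C6. In the product `O=[C:4]([CH:6]=O)[C:7](O)=[CH2:2]`, the formyl group stands on C4, which is now a ketone carbon. C4-C7 drops to a single bond, and C7-C2 rises to a double bond, so C2 ends as a terminal methylene carbon. The formyl group thus moves from C2 to C4 across C7, and the reacting atoms C4, C7, C2 and C6 form a ring of four atoms at the transition state.

Several questions are open. Where along the path does the transition state lie? How high is it? Do the making and the breaking of the bonds to C6 fall into separate stages? How do the two bonds to C6 stand at given points of the path?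

Two conventions come in here. For the bonding, by bond order is meant the Wiberg bond order in the IAO basis. For the energies, unless something else is named, an energy here is an electronic energy at B3LYP-D3(BJ)/def2-SVP in the gas phase, and a barrier is counted from the minimum at the reactant end of the path.

On the shape of the path, along the path the bonds change in one stage. As to the place of the saddle point, the transition state comes at 44% of the stretch of the path in which the bonds change, and judged by how far the bond changes have come, the transition state is central. The formyl carbon C6 is held there by both of its partners, and the calculation compares the two bonds: at the transition state, C6-C2 is less advanced than C4-C6. The climb to this point comes out as a 50.9 kcal/mol barrier in electronic energy above the minimum at the reactant end of the path at B3LYP-D3(BJ)/def2-SVP in the gas phase. A single-point energy on the same geometry gives a 55.2 kcal/mol barrier in electronic energy above the minimum at the reactant end of the path at ωB97M-V/def2-TZVP//B3LYP-D3(BJ)/def2-SVP in the gas phase.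

The path is now taken up just beyond the saddle point, where the thing to look at is C6 between C4 and C2: its distance to each carbon and the bond order of each contact. In the computed path, 51% into the stretch of the path in which the bonds change, the electronic energy at B3LYP-D3(BJ)/def2-SVP in the gas phase stands at 48.5 kcal/mol above the minimum at the reactant end of the path; C4-C6 is 1.66 Å long (bond order 0.74), C6-C2 is 1.89 Å long (0.47).

What remains to be looked at is the product end of the stretch. There the points of interest are the length of the new link from the formyl carbon to the ketone carbon, what is left of the old link to the methylene carbon, and the energy that still separates this point from the starting minimum. At that end, 98% into that stretch the energy stands at 9.8 kcal/mol; C4-C6 is 1.53 Å long (bond order 0.89), C6-C2 is 2.52 Å long (0.06).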